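Two bonds form in `C/[CH:7]=[CH:1]/[CH:5]=[CH2:3].O=C(C1CC1)[CH:8]=[CH2:2]>>C[C@@H:7]1[CH:1]=[CH:5][CH2:3][C@@H:8](C(=O)C2CC2)[CH2:2]1`: C3-C8 and C7-C2. Reading the drawing along the chain, C3-C5 drops to a single bond, C1-C7 drops to a single bond, C8-C2 drops to a single bond, and C5-C1 rises to a double bond. C7 keeps its methyl group, and C8 keeps the carbonyl group with its cyclopropane ring. The atoms C7, C1, C5, C3, C8 and C2 end up in one six-membered ring. The step drawn here, read from left to right, is a Diels-Alder reaction. The transition state in the calculation is exo, with the carbonyl group s-cis to the reacting C8-C2 double bond.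

How high is the climb to that saddle point? And once I have a figure, which figure is it: what moves with the kind of energy, and what moves with the level?

For these notes, unless the sentence names something else, read every energy as electronic energy at ωB97M-V/def2-TZVP on geometries from B3LYP-D3(BJ)/def2-SVP in the gas phase and every barrier as measured from the separated molecules. The exo saddle point has a barrier that comes to 16.0 kcal/mol above the separated molecules, in electronic energy at ωB97M-V/def2-TZVP//B3LYP-D3(BJ)/def2-SVP in the gas phase.

Now the kinds of energy, one at a time, starting from that bare electronic number. Zero-point energy comes in next, and the calculation arrives at a barrier that comes to 18.0 kcal/mol above the separated molecules, in electronic energy with zero-point energy at ωB97M-V/def2-TZVP//B3LYP-D3(BJ)/def2-SVP in the gas phase. Enthalpy brings a barrier that comes to 17.1 kcal/mol above the separated molecules, in enthalpy at ωB97M-V/def2-TZVP//B3LYP-D3(BJ)/def2-SVP in the gas phase. With harmonic free energy I have a barrier that comes to 31.2 kcal/mol above the separated molecules, in free energy (harmonic, 1 atm) at ωB97M-V/def2-TZVP//B3LYP-D3(BJ)/def2-SVP in the gas phase.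

The treatment of low modes after Grimme places each vibration's entropy between that of a harmonic oscillator and that of a free rotor, the softer the vibration the closer to the rotor, while zero-point energy and enthalpy stay harmonic. With that treatment the computed figure is a barrier that comes to 31.9 kcal/mol above the separated molecules, in free energy (low modes after Grimme, 1 atm) at ωB97M-V/def2-TZVP//B3LYP-D3(BJ)/def2-SVP in the gas phase.

The standard state is the remaining switch. For the harmonic free energy, the other standard state means a barrier that comes to 29.3 kcal/mol above the separated molecules, in free energy (harmonic, 1 M) at ωB97M-V/def2-TZVP//B3LYP-D3(BJ)/def2-SVP in the gas phase. The low-mode treatment at that same standard state has a barrier that comes to 30.0 kcal/mol above the separated molecules, in free energy (low modes after Grimme, 1 M) at ωB97M-V/def2-TZVP//B3LYP-D3(BJ)/def2-SVP in the gas phase. Seen from the geometry's own level, the barrier, counted from the separated molecules, rises by 14.0 kcal/mol when free energy (low modes after Grimme, 1 M) takes the place of electronic energy at B3LYP-D3(BJ)/def2-SVP in the gas phase.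

Next I keep the geometries and change the level, and with the saddle point and the minima on both sides kept as optimised at B3LYP-D3(BJ)/def2-SVP, the barrier in electronic energy above the separated molecules in the gas phase comes to 9.7 kcal/mol at B3LYP-D3(BJ)/def2-SVP, 14.8 kcal/mol at M06-2X/def2-TZVP, 7.7 kcal/mol at PBE0-D3(BJ)/def2-SVP, 13.6 kcal/mol at ωB97X-D/def2-SVP and 16.0 kcal/mol at ωB97M-V/def2-TZVP. Taking the levels in turn against the geometry's own, from B3LYP-D3(BJ)/def2-SVP to M06-2X/def2-TZVP//B3LYP-D3(BJ)/def2-SVP the barrier, counted from the separated molecules, rises by 5.1 kcal/mol; both barriers are in electronic energy in the gas phase. The next comparison runs the same way: from B3LYP-D3(BJ)/def2-SVP to ωB97X-D/def2-SVP//B3LYP-D3(BJ)/def2-SVP the barrier, counted from the separated molecules, rises by 3.9 kcal/mol; both barriers are in electronic energy in the gas phase. The remaining one is this: from B3LYP-D3(BJ)/def2-SVP to PBE0-D3(BJ)/def2-SVP//B3LYP-D3(BJ)/def2-SVP the barrier, counted from the separated molecules, falls by 2.0 kcal/mol; both barriers are in electronic energy in the gas phase.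

Where does the step lead? The calculation also has a -39.8 kcal/mol reaction energy between the minima at the two ends of the path, in electronic energy at B3LYP-D3(BJ)/def2-SVP in the gas phase. The path ends with a -42.8 kcal/mol reaction energy between the minima at the two ends of the path, in electronic energy at ωB97M-V/def2-TZVP//B3LYP-D3(BJ)/def2-SVP in the gas phase.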